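Look at the two molecules as they are drawn, and read the step from them. One is `[CH:9]#[N+:2][NH-:6]`, a chain of three heavy atoms: C9 carries a hydrogen, N2 in the middle bears the positive formal charge, and N6 at the other end bears the negative one together with a hydrogen. The other is `CC(=O)[C:3]1=[CH:1]C(=O)C=CC1=O`, a ring of six carbons with two carbonyl groups in it. C3 carries an acetyl group and sits next to one ring carbonyl; C1 carries a hydrogen and sits next to the other.

What has to happen? C9-C1 forms and N6-C3 forms. C1-C3 drops to a single bond, and C9-N2 drops from a triple to a double bond. The reacting atoms make a ring of five at the saddle point, and the result is `CC(=O)[C@@]12NN=C[C@@H]1C(=O)C=CC2=O`.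

Now the questions. How high is the barrier? And is that one number or several? For the convention, energies are given in electronic energy at ωB97M-V/def2-TZVP//B3LYP-D3(BJ)/def2-SVP in the gas phase, unless something else is named, and a barrier is counted from the separated molecules. On that footing the calculation finds a barrier of -4.4 kcal/mol in electronic energy above the separated molecules at ωB97M-V/def2-TZVP//B3LYP-D3(BJ)/def2-SVP in the gas phase. Yes, you read the sign correctly, and we come back to it.

We walk through the kinds of energy in turn. With the vibrations' ground level included, you get a barrier of -3.1 kcal/mol in electronic energy with zero-point energy above the separated molecules at ωB97M-V/def2-TZVP//B3LYP-D3(BJ)/def2-SVP in the gas phase. The thermal step beyond that leaves a barrier of -3.7 kcal/mol in enthalpy above the separated molecules at ωB97M-V/def2-TZVP//B3LYP-D3(BJ)/def2-SVP in the gas phase. What does the free energy do? Here going from electronic energy to free energy (harmonic, 1 atm) at B3LYP-D3(BJ)/def2-SVP in the gas phase raises the barrier, counted from the separated molecules, by 13.6 kcal/mol. For the saddle point itself this appears as a barrier of 9.2 kcal/mol in free energy (harmonic, 1 atm) above the separated molecules at ωB97M-V/def2-TZVP//B3LYP-D3(BJ)/def2-SVP in the gas phase.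

Next, the soft vibrations. In the treatment after Grimme, the entropy of each vibration is placed between that of a harmonic oscillator and that of a free rotor, closer to the rotor the softer the vibration is, while zero-point energy and enthalpy stay harmonic. Treated so, the saddle point has a barrier of 9.3 kcal/mol in free energy (low modes after Grimme, 1 atm) above the separated molecules at ωB97M-V/def2-TZVP//B3LYP-D3(BJ)/def2-SVP in the gas phase. Change the standard state and keep the harmonic entropies, and you have a barrier of 7.3 kcal/mol in free energy (harmonic, 1 M) above the separated molecules at ωB97M-V/def2-TZVP//B3LYP-D3(BJ)/def2-SVP in the gas phase.

From where have we been counting all along? And is there a second place to count from? There is, and the computed climb from it is a barrier of 3.7 kcal/mol in electronic energy above the complex of the two partners at ωB97M-V/def2-TZVP//B3LYP-D3(BJ)/def2-SVP in the gas phase. The free energy from the same zero comes out as a barrier of 6.1 kcal/mol in free energy (harmonic, 1 atm) above the complex of the two partners at ωB97M-V/def2-TZVP//B3LYP-D3(BJ)/def2-SVP in the gas phase. How far apart do the two zeros lie? As for that distance, counted from the complex of the two partners the barrier in electronic energy at B3LYP-D3(BJ)/def2-SVP in the gas phase is 10.2 kcal/mol higher than counted from the separated molecules. Keep basis-set superposition in mind: with a double-zeta basis, partners that sit close use each other's basis functions, so the complex and the saddle point both come out a few kcal/mol too low relative to the separated molecules.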